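The forecaster's first thought on seeing `C1CC1[N+:6](=[CH2:1])[O-:3].CO/[CH:2]=[CH:8]/C>>CO[C@H:2]1[CH2:1][N:6](C2CC2)[O:3][C@@H:8]1C` was of the unsubstituted carbon C1, which was expected to be electrophilic enough to react well. As drawn, from left to right, this step is a 1,3-dipolar cycloaddition of a nitrone to an alkene. Partner A is `[CH2:1]=[N+:6]([O-:3])C1CC1`, which bears C1, O3 and N6, and partner B is `C/[CH:8]=[CH:2]/OC`, which bears C2 and C8.

What can be read off the drawing alone? N6 carries the cyclopropyl group and stands between C1 and O3. In partner B, C2 bears the methoxy group and C8 bears the methyl group, and these two carbons share the double bond. The drawn product is a five-membered ring of three carbons, one nitrogen and one oxygen. C1-C2 and O3-C8 are the new bonds. C1 is thus joined to the methoxy-bearing carbon, and O3 to the methyl-bearing carbon.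

What would those two groups do to the climb? The forecaster reasoned that the methoxy group would push electron density mainly onto C8. It expected the natural match to join C1 to C8. The forecaster concluded that the drawn pairing was a mismatch that should raise the barrier above that of an ideally matched pair.

And what of the distances at the top of the climb? The forecaster expected C1-C2 to be the more advanced of the new bonds because C1 should be the more reactive end. It reasoned that C2 could tolerate partial bonding and that its developing charge would be stabilised. O3-C8 should stay the longer contact because O3 was thought to be the less reactive end and the methyl group on C8 should resist the approach. The forecaster concluded that the transition state should be central because both bonds would be clearly engaged and charge reorganisation would be under way.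

Each of these claims needs a number before it can be weighed. The sceptic's opening question is a plain one: is there one climb or several? The path runs in one stage.

What, then, does that climb cost? Here the level is ωB97M-V/def2-TZVP//B3LYP-D3(BJ)/def2-SVP in the gas phase, energies are told in electronic energy and a barrier is measured from the separated molecules, save where something else is named. The path computed for this step runs through the endo saddle point. Endo and exo go by the alkene's methyl group here, and not by its ether group. The cost can first be split between the two partners and their contact. The 22.4 kcal/mol of electronic energy to distort partner A, the 12.5 kcal/mol of electronic energy to distort partner B and the electronic interaction energy of -17.2 kcal/mol between them add up to the barrier of 17.7 kcal/mol in electronic energy above the separated molecules at B3LYP-D3(BJ)/def2-SVP in the gas phase. Which height is the one to judge? The calculation arrives at a 22.4 kcal/mol barrier above the separated molecules, in electronic energy at ωB97M-V/def2-TZVP//B3LYP-D3(BJ)/def2-SVP in the gas phase. The blind forecast of 18.0 kcal/mol for the barrier in electronic energy above the separated molecules at ωB97M-V/def2-TZVP//B3LYP-D3(BJ)/def2-SVP in the gas phase came out 4.4 kcal/mol too low.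

What lies at the far end of the path? Across the whole step the calculation reports a -34.0 kcal/mol reaction energy between the separate, relaxed molecules of the two sides, in electronic energy at ωB97M-V/def2-TZVP//B3LYP-D3(BJ)/def2-SVP in the gas phase.

Which orbitals face each other across the two partners? Partner A has the HOMO of partner A at -6.1 eV at B3LYP-D3(BJ)/def2-SVP and the LUMO of partner A at -0.8 eV at B3LYP-D3(BJ)/def2-SVP. Partner B has the HOMO of partner B at -6.0 eV at B3LYP-D3(BJ)/def2-SVP and the LUMO of partner B at 1.1 eV at B3LYP-D3(BJ)/def2-SVP. The gap from the HOMO of partner B to the LUMO of partner A at B3LYP-D3(BJ)/def2-SVP, 5.2 eV, is smaller than the gap from the HOMO of partner A to the LUMO of partner B at B3LYP-D3(BJ)/def2-SVP, 7.2 eV.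

Now the geometry of the saddle point, one contact at a time. The optimised structure has C1-C2 at 2.11 Å at the transition state. The forecast of 2.20 Å for C1-C2 came out 0.09 Å too long, which counts as a hit. The carbon-oxygen contact is next on the list, and here the structure shows O3-C8 at 2.08 Å. The forecast of 2.35 Å for O3-C8 came out 0.27 Å too long. What do the same two bonds measure once the ring is closed? The path ends with C1-C2 at 1.55 Å at the product end of the path and O3-C8 at 1.44 Å.

Distances alone leave open how much bonding exists at the top. A second measure is needed to answer that. By bond order is meant the Wiberg bond order in the IAO basis, by charge the IAO charge, at B3LYP-D3(BJ)/def2-SVP. The new bonds carry a C1-C2 bond order of 0.44 at the transition state and an O3-C8 bond order of 0.37. And the bonds already present in the partners? There the structure has a C1-N6 bond order of 1.32, a C2-C8 bond order of 1.41 and an N6-O3 bond order of 1.19.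

How far along the path does that place the top? C1-C2 stands at 46% of its change in bond order, and O3-C8 stands at 39% of its change in bond order. On average the two forming bonds stand at 42% of their change in bond order. The blind forecast that the transition state would be central holds: the transition state is central.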